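How high is the barrier when this aldehyde meets the ruthenium complex? The step reads: `O=[N+]([O-])c1cc(-c2nc3sccn3c2[CH:5]=[O:3])ccc1Br.[RuH:1]<-1<-2<-3<-4<-5<-6([O]CC[NH:4]6C)<-[cH]6[cH]1[cH]5[cH]4[cH]3[cH]26>>O=[N+]([O-])c1cc(-c2nc3sccn3c2[CH2:5][OH:3])ccc1Br.[Ru:1]<-1<-2<-3<-4<-56(<-[cH]7[cH]1[cH]2[cH]3[cH]4[cH]57)[O]CC[N:4]6C`.

The source of both energies and geometries is OrbMol v2 (a neural network potential). On the left of the drawing, C5 and O3 form the aldehyde group, which sits on a fused imidazothiazole that also carries a bromonitrophenyl group. In the starting complex Ru1 bears benzene and an amino alkoxide. H1 sits on Ru1 and H4 on N4, which also carries a methyl group and is bonded to Ru1. An ethylene bridge links N4 to the alkoxide oxygen, closing a chelate ring on the metal. On the right stand the alcohol and a ruthenium amido complex. As drawn, C5-H1 and O3-H4 form while Ru1-H1 and N4-H4 break. What happens here is the reduction of a carbonyl group by a ruthenium hydride and the amine bound beside it.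

The drawing leaves three questions open. How do the partners lie at the two ends of the step? At the start and at the end the two molecules form one complex. Which side of the aldehyde meets the complex? The aromatic ring on C5 faces the ring ligand of Ru1, and the opposite arrangement was not computed. Do the two hydrogens complete their journey in one passage? The path runs through to the alcohol, and it is less sure that no ion pair, with the hydride alone moved, lies on the way behind a saddle point of its own.

Now for the geometry along the path. No bond lengths are given for the start and the end, as too few were checked. The hydride still bridges metal and carbon at the transition state, nearer to carbon, while the proton is on the move. C5-H1 is 1.17 Å at the saddle point, and Ru1-H1 is 2.05 Å at the saddle. At the saddle point N4-H4 comes to 1.11 Å, and at the saddle point O3-H4 is 1.47 Å. O3-C5 comes to 1.33 Å at the saddle point, and Ru1-N4 is 2.11 Å at the transition state. The angle Ru1-H1-C5 is 151° at the saddle, and the angle N4-H4-O3 measures 169° in the transition structure.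

OrbMol v2 approximates ωB97M-V/def2-TZVPD, and a small network taught at this level on like steps corrected its electronic energies. With that, the opening question can be answered. Gas-phase electronic energy is meant, measured from the first minimum. The step demands a climb of 12.0 kcal/mol to the saddle point. The start is one located arrangement of the partners, in one conformer, which need not be the lowest. The end lies at 0.9 kcal/mol against the start, which counts as level. This is one step of the cycle, from a complex treated as already formed. Zero-point energy is not part of the electronic energies, while a hydrogen moves in this step.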